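The bonds to make and break can be read from the drawn reaction `C/[C:9](=[CH:1]/[C:3](C1CCC1)=[O:4])[O:5][CH:7]=O>>C[C:9](/[CH:1]=[C:3](/C1CCC1)[O:4][CH:7]=O)=[O:5]`: O4-C7 forms and O5-C7 breaks, and the formyl carbon C7 passes from one oxygen to the other. The reactant is an enol formate. C7 bears one hydrogen and a carbonyl oxygen, and O5 links it to the alkene carbon C9. Besides O5, C9 carries a methyl group and is double-bonded to C1, which bears one hydrogen and is joined to C3. C3 is a ketone carbon: it is double-bonded to O4 and carries a cyclobutyl group. The chain from O5 to O4 runs through C9, C1 and C3, and C7 crosses from one end of this chain to the other. Within the chain, O4-C3 drops to a single bond, C3-C1 rises to a double bond, C1-C9 drops to a single bond and C9-O5 rises to a double bond. The product is a new enol formate, with the formyl group on O4 at the alkene carbon C3, and C9 is now a ketone carbon with O5 as its carbonyl oxygen. For this reaction's class there is a card (the numbers of one class's reactions, counted together), made from 38 reactions that we computed ourselves; as drawn, each is a 1,5-shift of an acyl group between the two oxygens of an enol ester of a 1,3-dicarbonyl compound; all of them start from an enol formate, acetate or other ester formed at the acetyl group of a 1,3-diketone, or an enol acetate formed at the formyl group of a 3-oxoaldehyde; they have 9 to 13 non-hydrogen atoms in all. Electronic energies throughout, at ωB97M-V/def2-TZVP//B3LYP-D3(BJ)/def2-SVP in the gas phase; barriers are measured from the minimum at the reactant end of the path. From 11.6 kcal/mol to 15.7 kcal/mol run the middle eight tenths of the card's barriers; the median of all is 14.3 kcal/mol. For a member left out, the estimate by the others' median lies 1.5 kcal/mol from its calculated barrier on the mean; it comes within two kcal/mol for 71% of the members. Estimated from the other members alone, this reaction's barrier is 14.4 kcal/mol. For this reaction the calculation gives a barrier of 11.6 kcal/mol. This barrier lies at the lower edge of the span in which eight of ten of the card's barriers lie, within 0.1 kcal/mol of that end. The estimate came out 2.8 kcal/mol too high, a miss larger than the card's mean error of 1.5 kcal/mol. At the saddle point, the card has O4-C7 between 1.67 Å and 1.77 Å in eight of ten reactions and estimates 1.74 Å; calculated: 1.67 Å; the card has O5-C7 between 1.67 Å and 1.78 Å in eight of ten reactions and estimates 1.74 Å; calculated: 1.68 Å.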